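Two bonds have to break in `CC(=O)N(C)[C:1]1=[CH:2][C@H:9]2O[C@@H:3]1[CH:8]=[CH:6]2>>CC(=O)N(C)[c:1]1[cH:2][cH:9]o[cH:3]1.[CH:6]#[CH:8]`: C9-C6 and C3-C8. No two atoms that stand unbonded in the reactant end up bonded, so all that is made here is added bond order between atoms already joined. The reactant `CC(=O)N(C)[C:1]1=[CH:2][C@@H:9]2[CH:6]=[CH:8][C@H:3]1O2` is bicyclic: a six-membered carbon ring runs through C1, C2, C9, C6, C8 and C3, and a single oxygen atom bridges C9 and C3. That bridge divides the carbon ring into two five-membered rings that share C9, C3 and the oxygen, one holding C1 and C2, the other holding C6 and C8. Each of these two rings carries one double bond as drawn, C2-C1 in the one and C8-C6 in the other. C1 bears the amide nitrogen, which carries an acetyl and a methyl group, and C2, C9, C3, C8 and C6 bear one hydrogen each. With C9-C6 and C3-C8 broken, the two-carbon unit C8-C6 leaves as acetylene, `[CH:6]#[CH:8]`, and its double bond becomes a triple bond. The ring that holds the oxygen stays behind as the furan `CC(=O)N(C)[c:1]1[cH:2][cH:9]o[cH:3]1`. In that ring C9-C2 rises to a double bond, C1-C3 rises to a double bond, and C2-C1 drops to a single bond. The carbon-oxygen bonds at C9 and C3 stay in place, and the amide group stays on C1. All six bonds named here lie in the six-membered carbon ring of the reactant, so the whole change of bonding can be traced around that one ring. The question left is how high the barrier to this fragmentation stands. Each number in a solvent rests on single points at the gas-phase geometries, in electronic energy at B3LYP-D3(BJ)/def2-SVP, and is set against the gas phase; the barrier is counted from the minimum at the reactant end of the path; up to 0.5 kcal/mol counts as about the same. The calculation finds a barrier of 36.7 kcal/mol in the gas phase for this loss of acetylene. With the conductor-like model, acetonitrile raises the barrier by 0.3 kcal/mol; toluene raises it by 0.1 kcal/mol: both count as about the same as in the gas phase. With SMD, acetonitrile raises the barrier by 1.4 kcal/mol; toluene raises it by 1.6 kcal/mol. The two continuum models part most for toluene: SMD gives a barrier 1.5 kcal/mol higher than the conductor-like model. Charges are IAO charges. The labelled atoms are, as drawn, the six ring carbons C1, C2, C3, C6, C8 and C9, and the bonds that change at them are C9-C6 and C3-C8, which break, and C9-C2, C1-C3, C8-C6 and C2-C1, which change in order. The labelled atoms bear about as much charge, whatever its sign, at the transition state as at the reactant end of the path. In every 100 steps computed alike whose labelled atoms bear about as much charge, signs aside, at the transition state, acetonitrile in the conductor-like model lowers the barrier in 51, raises it in 16 and leaves it about the same in 33: this step belongs to the 33 with about the same barrier; in SMD acetonitrile raises this step's barrier.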